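`O=c1o[cH:6][cH:9][cH:4][cH:7]1.[CH:3]#[CH:2]>>O=C1O[C@H:6]2[CH:9]=[CH:4][C@@H:7]1[CH:3]=[CH:2]2`

`O=c1o[cH:6][cH:9][cH:4][cH:7]1.c1coc([C:3]#[CH:2])n1>>O=C1O[C@@H:6]2[CH:9]=[CH:4][C@H:7]1[C:3](c1ncco1)=[CH:2]2`

Taken from left to right as drawn, the one reaction is a Diels-Alder reaction of a 2-pyrone with an alkyne and so is the other.

The single change between the two structures stands on C3: a hydrogen in the hydrogen member, an oxazol-2-yl group in the oxazol-2-yl member, joined through the ring carbon that lies between the oxygen and the nitrogen of that ring. On the left-hand side of each reaction stand the pyrone, a ring with a ring oxygen and a carbonyl carbon beside it, and an alkyne. On the right-hand side stands one bicyclic lactone. The same bonds change in both reactions. Two bonds form, C7-C3 and C6-C2, and they close a new carbon ring, in which the lactone unit of the former pyrone spans C7 and C6. C7-C4 and C9-C6 each drop to a single bond, C4-C9 rises to a double bond, and C3-C2 drops from a triple to a double bond. The oxazol-2-yl group stands on C3 on both sides: on the left-hand side on an alkyne carbon, on the right-hand side on an alkene carbon. C3 is itself an atom whose bonds change, one end of C7-C3, and it is the neighbour of C2, one end of C6-C2.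

What is compared throughout is the electronic reaction energy at B3LYP-D3(BJ)/def2-SVP; one definition serves both members: right-hand side less left-hand side, taken between the separate, relaxed molecules of the two sides; lower means more negative or less positive, and a lower member is named only where the two differ by more than 1.0 kcal/mol; the four numbers rest on the structures optimised in the gas phase. For the reaction energy in the gas phase the calculation returns -37.4 kcal/mol for the hydrogen member and -42.3 kcal/mol for the oxazol-2-yl member; the oxazol-2-yl member's reaction energy is the lower of the two, by 4.9 kcal/mol. The hydrogen member has a reaction energy of -36.2 kcal/mol in a conductor-like polarizable continuum model of toluene, the oxazol-2-yl member one of -41.1 kcal/mol; the two differ by 4.9 kcal/mol, with the oxazol-2-yl member the lower. On paper, the oxazol-2-yl member's reaction forwards and the hydrogen member's backwards add up to an exchange, whose energy is the oxazol-2-yl member's reaction energy less the hydrogen member's. Putting the conductor-like model of toluene in place of the gas phase shifts the hydrogen member's reaction energy by +1.2 kcal/mol and the oxazol-2-yl member's by +1.2 kcal/mol: the difference stays at -4.9 kcal/mol, the same to the tenth. Within the class (533 counted pairs from 315 reactions), 0.3 kcal/mol is the median size of a difference's change, 1.1 kcal/mol that of a reaction energy's shift; in eight pairs out of ten the change is 0.5 kcal/mol or less; a lower member can be named in the gas phase in 414 pairs: in the conductor-like model of toluene the same member is lower in 395, the other in none, and the call is too close in 19; this pair is part of that count. Looking ahead to the next pair of this class, carry the difference in the gas phase over unchanged; eight times out of ten the difference in the conductor-like model of toluene lies within 0.5 kcal/mol of that; of the 414 ranked pairs the ranking survives in 395; one reaction energy alone shifts by 1.1 kcal/mol in the median, at least double the 0.3 kcal/mol of a difference; the 0.5 kcal/mol reflects how the differences scatter, not how accurate the continuum model is. The rule holds exactly here: the difference is the same to the tenth at both settings; in the gas phase as in the conductor-like model of toluene, the lower reaction energy belongs to the oxazol-2-yl member.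

How often such an estimate holds was counted on some computed cases of the class; for further cases it may hold less often.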